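On seeing the structures, the forecaster thought of the reactant as a bicyclic skeleton with two bridgeheads and three bridges between them. The step as drawn is `CC(=O)[C:3]1=[CH:10][C@H:5]2[CH2:11][CH2:4][C@@H:7]1[C:1](C#N)=[C:6]2C#N>>CC(=O)[c:3]1[cH:10][cH:5][c:6](C#N)[c:1](C#N)[cH:7]1.[CH2:11]=[CH2:4]`. As drawn, from left to right, this step is a retro-Diels-Alder loss of an alkene from a bicyclooctadiene to an arene. In the reactant, C5 and C7 are the bridgeheads. One bridge is C11-C4, and the two others carry the double bonds C10-C3 and C1-C6. The acetyl group sits on C3, and cyano groups sit on C1 and C6. Two bonds break, C5-C11 and C7-C4, and the bridge leaves as ethylene. The product keeps a six-membered ring that carries the acetyl group and both cyano groups.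

The forecaster reasoned that the new arene ring should make this loss strongly exothermic. It expected the same release of energy to bring the barrier down. The forecaster argued that the acetyl and cyano groups should lower the transition state somewhat more by delocalizing what builds at the bridgeheads. It concluded that the transition state should stand early, toward the reactant side. The forecaster pictured both breaking bonds stretched beyond a normal single bond and short of separation. C5 stands next to C6, and C7 stands between C1 and C3. The forecaster mistook C7 for the more substituted and stabilized bridgehead, though the bridgeheads are equally substituted and the acetyl group can delocalize what builds at C5, not at C7. It expected C7-C4 to stretch a little beyond C5-C11 on that account.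

How high is the climb from the reactant? For that question and the energies behind it, barriers are counted from the minimum at the reactant end of the path; unless something else is named they are given in electronic energy, in the gas phase, at ωB97M-V/def2-TZVP//B3LYP-D3(BJ)/def2-SVP. The climb comes out as a 36.8 kcal/mol barrier in electronic energy above the minimum at the reactant end of the path at ωB97M-V/def2-TZVP//B3LYP-D3(BJ)/def2-SVP in the gas phase. The blind forecast of 37.0 kcal/mol for the barrier in electronic energy above the minimum at the reactant end of the path at ωB97M-V/def2-TZVP//B3LYP-D3(BJ)/def2-SVP in the gas phase was 0.2 kcal/mol too high, which counts as a hit. The calculation also yields a reaction energy in electronic energy between the minima at the two ends of the path at ωB97M-V/def2-TZVP//B3LYP-D3(BJ)/def2-SVP in the gas phase that comes to 5.6 kcal/mol. At this level and between these minima the step is uphill, so the forecast of a strongly exothermic loss does not hold. The path runs in one stage.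

How far do the two bonds stretch? The geometry starts from a C5-C11 distance of 1.57 Å at the reactant end of the path and a C7-C4 distance of 1.57 Å. At the saddle point the optimised structure has a C5-C11 distance of 2.16 Å at the transition state. The forecast of 2.18 Å for C5-C11 was 0.02 Å too long, which counts as a hit. The other breaking bond shows a C7-C4 distance of 2.09 Å. The forecast of 2.26 Å for C7-C4 was 0.17 Å too long. Set side by side, C5-C11 at the transition state, 2.16 Å, is longer than C7-C4, 2.09 Å. The forecast that C7-C4 would stretch beyond C5-C11 does not hold.

The electronic side of the same structure comes next, and here charges are IAO charges and bond orders are Wiberg bond orders in the IAO basis, at B3LYP-D3(BJ)/def2-SVP. The two breaking bonds show a C5-C11 bond order of 0.43 at the transition state and a C7-C4 bond order of 0.47. C5-C11 has covered 55% of the way to its product bond order, and C7-C4 has covered 51% of the way to its product bond order. The two breaking bonds have made 53% of their change in bond order on average. The calculation assigns a synchronicity of 0.96 at the transition state. In the leaving bridge the structure has a C4-C11 bond order of 1.45 at the transition state. The ring bonds at C5 show a C5-C10 bond order of 1.23 and a C5-C6 bond order of 1.19. Those at C7 show a C3-C7 bond order of 1.17 and a C7-C1 bond order of 1.18. The ring's other two bonds show a C10-C3 bond order of 1.58 and a C1-C6 bond order of 1.46. On the position of the saddle point along the path, the blind forecast that the transition state would be early does not hold: this is a central transition state.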